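The bonds to be made in `C[N-:1][N+:7]#[C:4]c1ccc(F)cc1.CC(=O)[C:6]#[CH:9]>>CC(=O)[c:6]1[n:1](C)[n:7][c:4](-c2ccc(F)cc2)[cH:9]1` are C4-C9 and N1-C6, with none to break. One partner is an overall neutral molecule built on a chain of three atoms, N1, N7 and C4, and it carries separated formal charges: N1 has a formal negative charge and N7 a formal positive charge. N7 is joined to C4 by a triple bond. At one end of the chain, N1 bears a methyl group; at the other end, C4 bears a phenyl ring with a fluorine atom para to C4. The central atom N7 bears no substituent. The other partner is a methyl ketone with a carbon-carbon triple bond between C6 and C9. C6 stands next to the carbonyl carbon and so bears the acetyl group, and C9 bears one hydrogen atom. The product holds a new five-membered ring made of N1, N7, C4, C9 and C6, and the triple bonds C4-N7 and C9-C6 have become bonds of that ring. In the ring, N1 now holds C6 beside its methyl group and C4 holds C9 beside its aryl ring, and the formal charges of the chain are gone.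

30 reactions that we have computed ourselves make up a card (the numbers of one class's reactions, counted together) of this reaction's class: each is, as drawn, a 1,3-dipolar cycloaddition of a nitrile imine to an alkyne; without exception they pair a nitrile imine with a terminal alkyne; where a reaction has more than one path, the card counts the one that bonds the substituted carbon of the alkyne to the nitrogen end of the dipole. Energies are electronic energies at ωB97M-V/def2-TZVP//B3LYP-D3(BJ)/def2-SVP in the gas phase; a barrier counts from the separated molecules. The card's median barrier is 6.0 kcal/mol, and eight of ten of its barriers lie between 1.4 kcal/mol and 8.8 kcal/mol. Tried on its own members, each left out in turn, the median of the others misses the calculated barrier by 2.5 kcal/mol on the mean; 47% of these estimates lie within two kcal/mol. The estimate for this reaction is 6.0 kcal/mol: the median of the members beside it. The calculation on this reaction itself puts the barrier at 1.4 kcal/mol. This reaction's barrier falls at the lower edge of the span of eight of ten of the card's barriers, within 0.1 kcal/mol of that end. The estimate missed by 4.6 kcal/mol, too high; that is larger than the card's mean error of 2.5 kcal/mol. At the saddle point, C4-C9 measures 2.24 Å to 2.35 Å in eight of ten of the card's reactions, 2.30 Å by the card's estimate and 2.28 Å in the calculation; N1-C6 measures 2.45 Å to 2.70 Å in eight of ten of the card's reactions, 2.61 Å by the card's estimate and 2.68 Å in the calculation.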